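`CC/[N:1]=[CH:5]/[CH:8]=[C:3](/C)[O:6][SiH:7](C)C>>CC[N:1](/[CH:5]=[CH:8]\[C:3](C)=[O:6])[SiH:7](C)C`

`C/[C:3](=[CH:8]/[CH:5]=[N:1]/C(F)(F)F)[O:6][SiH:7](C)C>>C[C:3](/[CH:8]=[CH:5]\[N:1](C(F)(F)F)[SiH:7](C)C)=[O:6]`

Read from left to right, both reactions drawn here are of one class: each is a 1,5-shift of a silyl group from oxygen to nitrogen.

Both the ethyl member and the trifluoromethyl member share one reacting skeleton, a chain of five atoms: N1, C5, C8, C3 and O6. In each reactant, N1 is joined to C5 by a double bond, C5 to C8 by a single bond, C8 to C3 by a double bond, and C3 to O6 by a single bond. C3 also bears a methyl group, and O6 carries the dimethylsilyl group through Si7, which holds two methyl groups and one hydrogen. Each reactant is an imine at one end and a silyl enol ether at the other. In both reactions N1-Si7 forms and O6-Si7 breaks. Along the chain, C5-C8 rises to a double bond, C3-O6 rises to a double bond, N1-C5 drops to a single bond and C8-C3 drops to a single bond. The one group that differs is the substituent on N1: an ethyl group in the ethyl member, a trifluoromethyl group in the trifluoromethyl member. It stands directly on a reacting atom, the nitrogen that receives the silyl group. Each product is a ketone at C3 and a silylated amine at N1, with the varied group still on N1.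

All barriers here are electronic energies from one level, B3LYP-D3(BJ)/def2-SVP; at 1.0 kcal/mol or less a gap counts as too close to call; each structure is the one optimised in the gas phase, with the solvent model added by a single-point calculation; both members' barriers are counted from the reactant at its lowest located minimum.

In the gas phase one finds a barrier of 2.4 kcal/mol for the ethyl member and of 8.5 kcal/mol for the trifluoromethyl member: the ethyl member has the lower barrier, by 6.1 kcal/mol.

The barriers in a conductor-like polarizable continuum model of toluene are 1.6 kcal/mol for the ethyl member and 8.3 kcal/mol for the trifluoromethyl member; the ethyl member's is the lower by 6.7 kcal/mol.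

Going from the gas phase to the conductor-like model of toluene, the barrier of the ethyl member moves by -0.8 kcal/mol, that of the trifluoromethyl member by -0.2 kcal/mol; the gap between the two, counted as the trifluoromethyl member's barrier less the ethyl member's, changes from +6.1 kcal/mol to +6.7 kcal/mol, by 0.6 kcal/mol.

With 64 pairs of 57 reactions of this class counted, the same change of medium moves a barrier by 0.6 kcal/mol in the median and a pair's gap by 0.8 kcal/mol, sizes without sign; eight of ten gaps move by 1.3 kcal/mol or less; where the gap is called in the gas phase, in 38 pairs, the order holds in the conductor-like model of toluene in 32, turns in none and is too close to call in 6; the class's count takes in this pair too.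

Turning to a further pair of the class, the gap in the conductor-like model of toluene is estimated as the gap in the gas phase, plus or minus 1.3 kcal/mol in eight cases of ten; a barrier's own median move, 0.6 kcal/mol, does not exceed a gap's 0.8 kcal/mol; how true the continuum model is lies outside these numbers.

Worked on this pair: a move of 0.6 kcal/mol, within the allowance of 1.3 kcal/mol; the pair's order holds: the ethyl member has the lower barrier in the gas phase and in the conductor-like model of toluene.

How often such an estimate holds was counted on some computed cases of the class; for further cases it may hold less often.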